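`C[C:1]1(C)[C:6](=O)[CH2:4][CH2:7]1`

Two methyl groups sit on C1 and a carbonyl oxygen sits on the neighbouring C6 in the ketone on the left of this reaction: `C[C:1]1(C)[C:6](=O)[CH2:4][CH2:7]1>>C[C:1](C)=[CH2:7].O=[C:6]=[CH2:4]`. What changes in this step is this: two carbon-carbon bonds break and two carbon-carbon single bonds become double bonds; the class of this step holds steps that start from one molecule, taken from two public data sets and computed anew, that share one pattern of such changes with it. Membership goes by the changing bonds and by which of them share an atom, not by what else the molecule bears; the largest member has 10 non-hydrogen atoms. The reactant `C[C:1]1(C)[CH2:7][CH2:4][C:6]1=O` is a cyclobutanone, with a ring of four carbons running C1, C6, C4, C7 and back to C1. C1 is a quaternary carbon, joined to both methyl groups, to C6 and to C7. C6 is the carbonyl carbon, joined to C1 and C4. C4 and C7 are methylene groups, each bearing two hydrogens, and they are bonded to each other. Two opposite sides of the ring are lost: C1-C6, between the quaternary carbon and the carbonyl carbon, breaks, and C7-C4, between the two methylene groups, breaks. C1-C7 rises to a double bond, and C4-C6 rises to a double bond. One product, `[CH2:7]=[C:1](C)C`, is isobutene, an alkene with both methyl groups on C1 and with C7 as its methylene end. The other product, `[CH2:4]=[C:6]=O`, is ketene, in which C6 bears the oxygen and a double bond to C4, its methylene end. Measured from the minimum at the reactant end of the path, the two barriers share one level, B3LYP-D3(BJ)/def2-SVP in the gas phase, which also gave geometries and harmonic frequencies; in this class one molecule passes through the saddle point. A barrier with zero-point energy is the electronic barrier plus the change in the energy that vibrations retain at absolute zero. In electronic energy the barrier is 52.5 kcal/mol, with zero-point energy 50.2 kcal/mol: this step's correction comes to -2.3 kcal/mol. In the 63 steps counted for this class the median correction is -3.1 kcal/mol, four in five from -4.4 kcal/mol to -2.0 kcal/mol; this step's correction lies inside that range. The rule to carry over: electronic barrier less 3.1 kcal/mol gives the barrier with zero-point energy, within 1.3 kcal/mol for at least four in five counted steps. 52.5 kcal/mol less 3.1 kcal/mol leaves 49.4 kcal/mol; computed: 50.2 kcal/mol; the gap, 0.8 kcal/mol, lies inside the margin.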